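`CC(=O)Oc1cccc[c:7]1[O:9]/[C:2](C)=[N:4]/C>>CC(=O)Oc1cccc[c:7]1[N:4](C)[C:2](C)=[O:9]`

`CCC(=O)c1cccc[c:7]1[O:9]/[C:2](C)=[N:4]/C>>CCC(=O)c1cccc[c:7]1[N:4](C)[C:2](C)=[O:9]`

Read from left to right, both reactions drawn here are of one class: each is a Chapman rearrangement.

Start with what stays the same in both reactions: a benzene ring with two neighbouring substituents, one of which is the same imidate unit. Ring carbon C7 carries oxygen O9, O9 is joined to C2, C2 carries a methyl group and a double bond to N4, and N4 carries a methyl group of its own. Each starting molecule is therefore an aryl imidate. In both reactions C7-N4 forms and C7-O9 breaks, and the ring passes from oxygen to nitrogen. C2 stays bonded to O9 and N4 throughout: O9-C2 rises to a double bond and C2-N4 drops to a single bond. The one group that differs stands on the ring carbon next to C7. In the acetoxy member that carbon carries an acetoxy group, bound through its own oxygen. In the propanoyl member it carries a propanoyl group, bound through its carbonyl carbon, which puts a ketone on the ring. Each product is a tertiary amide: N4 carries its methyl group, the ring through C7, and the acetyl unit built on C2 and O9. The neighbouring ring carbon keeps the acetoxy group in the acetoxy member and the propanoyl group in the propanoyl member.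

Two barriers that lie 1.0 kcal/mol or less apart count as too close to call; for either member a barrier is the height above the reactant at its lowest located minimum; the numbers compared are barriers at B3LYP-D3(BJ)/def2-SVP in the gas phase; the geometries come from B3LYP-D3(BJ)/def2-SVP for both kinds of energy, the harmonic frequencies from the same level; the zero-point-corrected energy is the electronic energy plus the zero-point energy of the harmonic vibrations.

The acetoxy member's barrier stands at 39.7 kcal/mol and the propanoyl member's at 33.7 kcal/mol in electronic energy, a gap of 6.0 kcal/mol with the propanoyl member as the lower.

In the zero-point-corrected energy one finds a barrier of 38.2 kcal/mol for the acetoxy member and of 33.0 kcal/mol for the propanoyl member; the gap is 5.2 kcal/mol, and the lower barrier is the propanoyl member's.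

Between electronic energy and the zero-point-corrected energy the two barriers move by -1.5 kcal/mol (the acetoxy member) and -0.7 kcal/mol (the propanoyl member); the propanoyl member's barrier less the acetoxy member's makes a gap of -6.0 kcal/mol before the change and of -5.2 kcal/mol after, a move of 0.8 kcal/mol.

Taking the counted pairs of the class together, 178 pairs of 132 reactions, a gap moves by 0.2 kcal/mol in the median where a barrier moves by 1.6 kcal/mol (sizes alone), and by 0.3 kcal/mol or less in eight pairs of ten; among the 99 pairs with a called gap in electronic energy the order is the same in the zero-point-corrected energy for 86, the other way round for none and too close to call for 13; the count takes in this pair too.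

Turning to a further pair of the class, carry the gap over from electronic energy to the zero-point-corrected energy unchanged and allow 0.3 kcal/mol, which covers eight cases of ten; a single barrier is another matter: its median move, 1.6 kcal/mol, is at least twice the gap's, 0.2 kcal/mol; none of these numbers says how accurate the harmonic treatment is.

Worked on this pair: a move of 0.8 kcal/mol, beyond the allowance of 0.3 kcal/mol; the propanoyl member has the lower barrier in electronic energy and in the zero-point-corrected energy alike: the order holds.

How often such an estimate holds was counted on some computed cases of the class; for further cases it may hold less often.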